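What is the barrier of this step, and what value does it take in each kind of energy?

In the step as drawn, `O=[N+]([O-])c1cccc(/[CH:9]=[CH:2]/[CH2:8][SiH3:1])c1>>O=[N+]([O-])c1cccc([C@H:9]([CH:2]=[CH2:8])[SiH3:1])c1`, C9 carries a benzene ring with a nitro group meta to the chain, and a double bond joins C9 to C2. C2 is bonded to C8, and C8 holds the silyl group through Si1. In the product the silyl group stands on C9, next to the ring, and C8 has become a methylene end. Si1-C9 forms and Si1-C8 breaks. C8-C2 rises to a double bond, and C2-C9 drops to a single bond.

As drawn, from left to right, this step is a 1,3-silyl shift of an allylsilane.

How high is the saddle point between these two structures? Does its height change from one kind of energy to the next? And where does the step end, measured from its start?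

Unless something else is named, an energy here is an electronic energy at ωB97M-V/def2-TZVP on geometries from B3LYP-D3(BJ)/def2-SVP in the gas phase, and a barrier is counted from the reactant at its lowest located minimum.

On this footing the step faces a barrier in electronic energy above the reactant at its lowest located minimum at ωB97M-V/def2-TZVP//B3LYP-D3(BJ)/def2-SVP in the gas phase that comes to 46.8 kcal/mol. Zero-point energy is the next term, and with it the calculation arrives at a barrier in electronic energy with zero-point energy above the reactant at its lowest located minimum at ωB97M-V/def2-TZVP//B3LYP-D3(BJ)/def2-SVP in the gas phase that comes to 45.7 kcal/mol.

The enthalpy of activation is the difference in enthalpy between the saddle point and the reactant: the heat that must go in at constant pressure to reach the saddle point.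

For this quantity the step has a barrier in enthalpy above the reactant at its lowest located minimum at ωB97M-V/def2-TZVP//B3LYP-D3(BJ)/def2-SVP in the gas phase that comes to 45.2 kcal/mol. Expressed as a shift, going from electronic energy to enthalpy at B3LYP-D3(BJ)/def2-SVP in the gas phase lowers the barrier, counted from the reactant at its lowest located minimum, by 1.6 kcal/mol.

Free energy comes next, and the harmonic treatment brings a barrier in free energy (harmonic, 1 atm) above the reactant at its lowest located minimum at ωB97M-V/def2-TZVP//B3LYP-D3(BJ)/def2-SVP in the gas phase that comes to 47.3 kcal/mol. Seen as a shift, going from electronic energy to free energy (harmonic, 1 atm) at B3LYP-D3(BJ)/def2-SVP in the gas phase moves the barrier, counted from the reactant at its lowest located minimum, by 0.5 kcal/mol, which counts as about the same.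

The low modes can instead be treated after Grimme, which leads to a barrier in free energy (low modes after Grimme, 1 atm) above the reactant at its lowest located minimum at ωB97M-V/def2-TZVP//B3LYP-D3(BJ)/def2-SVP in the gas phase that comes to 46.7 kcal/mol. For this treatment, going from electronic energy to free energy (low modes after Grimme, 1 atm) at B3LYP-D3(BJ)/def2-SVP in the gas phase moves the barrier, counted from the reactant at its lowest located minimum, by 0.1 kcal/mol, which counts as about the same.

The standard state is the remaining choice. With harmonic modes the step has a barrier in free energy (harmonic, 1 M) above the reactant at its lowest located minimum at ωB97M-V/def2-TZVP//B3LYP-D3(BJ)/def2-SVP in the gas phase that comes to 47.3 kcal/mol. With the Grimme treatment it has a barrier in free energy (low modes after Grimme, 1 M) above the reactant at its lowest located minimum at ωB97M-V/def2-TZVP//B3LYP-D3(BJ)/def2-SVP in the gas phase that comes to 46.7 kcal/mol.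

There remains the place where the step leads.

The path shows a 6.6 kcal/mol reaction energy in electronic energy between the minima at the two ends of the path at B3LYP-D3(BJ)/def2-SVP in the gas phase.

The step carries a 4.7 kcal/mol reaction energy in electronic energy between the minima at the two ends of the path at ωB97M-V/def2-TZVP//B3LYP-D3(BJ)/def2-SVP in the gas phase.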